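Question: how high is the barrier for the addition of `[CH2-:6]/[N+:3](C)=[CH:7]\C#N` to `[CH2:8]=[CH:2]C(=O)OC`, and on what does the quoted value depend?

Read the structures as drawn. In the ylide the positively charged N3 carries a methyl group and stands between two carbon ends: C6, a methylene carbon with the formal negative charge, and C7, a methine carbon that bears the cyano group. In the acrylate, C2 bears the methyl ester group and C8 is the unsubstituted methylene end. The product `COC(=O)[C@H:2]1[CH2:8][C@@H:7](C#N)[N:3](C)[CH2:6]1` is a five-membered ring with one nitrogen atom. To close it, C7-C8 forms and C6-C2 forms, and C8-C2 and N3-C7 drop to single bonds. The transition state considered is the exo one, with the ester s-trans.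

The forecaster reasoned that the ylide would be a strong nucleophile at its carbon ends, and that the cyano group would stabilise it only in part. It thought that the ester should make the acrylate a willing partner, so that the barrier should be low yet clearly positive. For the reaction energy the forecaster argued that two strong single bonds would replace two pi interactions, and that the ring formed should be an easy one to close, so the step was expected to release a great deal of energy.

Now the convention: barriers are counted from the separated molecules; unless something else is named they are given in electronic energy, in the gas phase, at ωB97M-V/def2-TZVP//B3LYP-D3(BJ)/def2-SVP. For the saddle point the calculation finds a -1.6 kcal/mol barrier in electronic energy above the separated molecules at ωB97M-V/def2-TZVP//B3LYP-D3(BJ)/def2-SVP in the gas phase. On the height of this climb, the blind forecast of 11.0 kcal/mol for the barrier in electronic energy above the separated molecules at ωB97M-V/def2-TZVP//B3LYP-D3(BJ)/def2-SVP in the gas phase was 12.6 kcal/mol too high. The ring closure itself comes with a -62.6 kcal/mol reaction energy in electronic energy between the separate, relaxed molecules of the two sides at ωB97M-V/def2-TZVP//B3LYP-D3(BJ)/def2-SVP in the gas phase. The blind forecast of -44.0 kcal/mol for the reaction energy in electronic energy between the separate, relaxed molecules of the two sides at ωB97M-V/def2-TZVP//B3LYP-D3(BJ)/def2-SVP in the gas phase was 18.6 kcal/mol too high.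

The starting point of the count comes next. The two partners form a complex on the way to the saddle point, and from that minimum the same saddle point stands as a 4.4 kcal/mol barrier in electronic energy above the complex of the two partners at ωB97M-V/def2-TZVP//B3LYP-D3(BJ)/def2-SVP in the gas phase. At the level of the geometries, counted from the complex of the two partners the barrier in electronic energy at B3LYP-D3(BJ)/def2-SVP in the gas phase is 8.4 kcal/mol higher than counted from the separated molecules. Keep basis-set superposition in mind: with a double-zeta basis, partners that sit close use each other's basis functions, so the complex and the saddle point both come out a few kcal/mol too low relative to the separated molecules.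

Then the level of theory, on unchanged geometries: keeping the structures of the saddle point and of the minima on both sides as B3LYP-D3(BJ)/def2-SVP gave them, the barrier in electronic energy above the separated molecules in the gas phase is -4.7 kcal/mol at B3LYP-D3(BJ)/def2-SVP, -5.3 kcal/mol at B3LYP-D3(BJ)/6-31G(d), -1.4 kcal/mol at B3LYP-D3(BJ)/def2-TZVP, -1.5 kcal/mol at M06-2X/def2-TZVP and -1.6 kcal/mol at ωB97M-V/def2-TZVP. Measured as shifts, set against B3LYP-D3(BJ)/def2-SVP, B3LYP-D3(BJ)/def2-TZVP//B3LYP-D3(BJ)/def2-SVP raises the barrier, counted from the separated molecules, by 3.3 kcal/mol, both in electronic energy in the gas phase. Likewise, set against B3LYP-D3(BJ)/def2-SVP, M06-2X/def2-TZVP//B3LYP-D3(BJ)/def2-SVP raises the barrier, counted from the separated molecules, by 3.2 kcal/mol, both in electronic energy in the gas phase. With the other double-zeta basis, set against B3LYP-D3(BJ)/def2-SVP, B3LYP-D3(BJ)/6-31G(d)//B3LYP-D3(BJ)/def2-SVP moves the barrier, counted from the separated molecules, by 0.6 kcal/mol, which counts as about the same, both in electronic energy in the gas phase.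

The medium is the remaining variable. For the polar solvent, going from the gas phase to the SMD (solvation model based on density) continuum model of acetonitrile at B3LYP-D3(BJ)/def2-SVP, in electronic energy, moves the barrier, counted from the separated molecules, by 1.0 kcal/mol, which counts as about the same. For the other solvent, going from the gas phase to the SMD (solvation model based on density) continuum model of toluene at B3LYP-D3(BJ)/def2-SVP, in electronic energy, raises the barrier, counted from the separated molecules, by 1.1 kcal/mol.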